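`[H]/[N:5]=[N:3]\OC.C[CH:7](N)[NH2:4]`

Four bonds have to be exchanged in this step. H7-N3 forms and H4-N5 forms, while C7-H7 breaks and N4-H4 breaks. The two hydrogen atoms leave `C[CH:7](N)[NH2:4]` and arrive on `[H]/[N:5]=[N:3]\OC`. H7 travels from carbon C7 to nitrogen N3, the atom that carries the methoxy group, and H4 travels from the amino nitrogen N4 to the terminal nitrogen N5. Read from the drawn structures, C7-N4 rises to a double bond, giving `[H]/[N:4]=[C:7](\C)N`, and N3-N5 drops to a single bond, giving `CO[NH:3][NH2:5]`. At the saddle point the reacting atoms N3, N5, H4, N4, C7 and H7 form a ring of six atoms.

The saddle point and the minima on both sides were optimised at B3LYP-D3(BJ)/def2-SVP in the gas phase, and the other levels are single points on those geometries. Two questions are open for this one case. How high is the barrier for passing both hydrogen atoms across, and how much does that number move when the level is changed while the geometries are kept?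

A convention has to be fixed at this point: barriers are counted from the separated molecules; unless something else is named they are given in electronic energy, in the gas phase, at B3LYP-D3(BJ)/def2-SVP. For the double hydrogen transfer the calculation gives a barrier of 31.1 kcal/mol in electronic energy above the separated molecules at B3LYP-D3(BJ)/def2-SVP in the gas phase. With the same functional and basis set in the other variant, the calculation gives a barrier of 37.1 kcal/mol in electronic energy above the separated molecules at B3LYP/def2-SVP//B3LYP-D3(BJ)/def2-SVP in the gas phase. The second functional, with its own basis set, yields a barrier of 44.3 kcal/mol in electronic energy above the separated molecules at M06-2X/def2-TZVP//B3LYP-D3(BJ)/def2-SVP in the gas phase.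

What do the same levels say about the balance between the two sides? At the geometry's own level the calculation gives a reaction energy of -1.1 kcal/mol in electronic energy between the separate, relaxed molecules of the two sides at B3LYP-D3(BJ)/def2-SVP in the gas phase. Next comes a reaction energy of -1.1 kcal/mol in electronic energy between the separate, relaxed molecules of the two sides at B3LYP/def2-SVP//B3LYP-D3(BJ)/def2-SVP in the gas phase. The remaining level returns a reaction energy of -1.4 kcal/mol in electronic energy between the separate, relaxed molecules of the two sides at M06-2X/def2-TZVP//B3LYP-D3(BJ)/def2-SVP in the gas phase.

The shifts against the geometry's own level can then be taken in the same order. According to the calculation, going from B3LYP-D3(BJ)/def2-SVP to B3LYP/def2-SVP//B3LYP-D3(BJ)/def2-SVP, in electronic energy in the gas phase, raises the barrier, counted from the separated molecules, by 6.0 kcal/mol. For the other functional, going from B3LYP-D3(BJ)/def2-SVP to M06-2X/def2-TZVP//B3LYP-D3(BJ)/def2-SVP, in electronic energy in the gas phase, raises the barrier, counted from the separated molecules, by 13.2 kcal/mol.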